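`C[C:4]1=[C:2](C2CCCC2)[CH2:6][S:7](=O)(=O)[CH2:1]1`

How high does the barrier of this step come out at each level of theory, when every level uses the same optimised structures?

The ring as drawn has five members: S7, C1, C4, C2 and C6. The sulfur S7 carries two oxygens and sits between the methylene carbons C1 and C6. C4 stands next to C1 and bears a methyl group. C2 stands next to C6 and bears a cyclopentyl ring. C2 and C4 are joined by the ring's double bond. The step as drawn is `C[C:4]1=[C:2](C2CCCC2)[CH2:6][S:7](=O)(=O)[CH2:1]1>>C[C:4]([C:2](C1CCCC1)=[CH2:6])=[CH2:1].O=[S:7]=O`.

As drawn, from left to right, this step is a cheletropic loss of sulfur dioxide from a 3-sulfolene to a diene.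

Two bonds break, C6-S7 and C1-S7. C6-C2 rises to a double bond, C4-C1 rises to a double bond, and C2-C4 drops to a single bond.

The saddle point and the minima on both sides were optimised at B3LYP-D3(BJ)/def2-SVP in the gas phase, and each other level is a single point on those structures. How far does each other level shift the barrier, and in which direction? What barrier and what reaction energy stand at each level?

Energies are given in electronic energy at B3LYP-D3(BJ)/def2-SVP in the gas phase, unless something else is named, and a barrier is counted from the reactant at its lowest located minimum.

The level that shares its basis set with the geometry's own comes first. Going from B3LYP-D3(BJ)/def2-SVP to B3LYP/def2-SVP//B3LYP-D3(BJ)/def2-SVP, in electronic energy in the gas phase, moves the barrier, counted from the reactant at its lowest located minimum, by 1.0 kcal/mol, which counts as about the same. Next stands a level with a different basis set. Going from B3LYP-D3(BJ)/def2-SVP to B3LYP/6-31G(d)//B3LYP-D3(BJ)/def2-SVP, in electronic energy in the gas phase, raises the barrier, counted from the reactant at its lowest located minimum, by 4.0 kcal/mol (this shift includes the effect of dropping the dispersion correction). The geometry's own functional on a third basis set is the next case. Going from B3LYP-D3(BJ)/def2-SVP to B3LYP-D3(BJ)/def2-TZVP//B3LYP-D3(BJ)/def2-SVP, in electronic energy in the gas phase, raises the barrier, counted from the reactant at its lowest located minimum, by 6.3 kcal/mol. A different functional on a fourth basis set closes the series. Going from B3LYP-D3(BJ)/def2-SVP to ωB97X-D/6-311+G(d,p)//B3LYP-D3(BJ)/def2-SVP, in electronic energy in the gas phase, raises the barrier, counted from the reactant at its lowest located minimum, by 10.4 kcal/mol.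

Now the barriers themselves, in the same order. The starting point of these shifts is a 21.1 kcal/mol barrier in electronic energy above the reactant at its lowest located minimum at B3LYP-D3(BJ)/def2-SVP in the gas phase. Beside it stands a 22.1 kcal/mol barrier in electronic energy above the reactant at its lowest located minimum at B3LYP/def2-SVP//B3LYP-D3(BJ)/def2-SVP in the gas phase. Next comes a 25.1 kcal/mol barrier in electronic energy above the reactant at its lowest located minimum at B3LYP/6-31G(d)//B3LYP-D3(BJ)/def2-SVP in the gas phase. The calculation then has a 27.4 kcal/mol barrier in electronic energy above the reactant at its lowest located minimum at B3LYP-D3(BJ)/def2-TZVP//B3LYP-D3(BJ)/def2-SVP in the gas phase. The series ends with a 31.5 kcal/mol barrier in electronic energy above the reactant at its lowest located minimum at ωB97X-D/6-311+G(d,p)//B3LYP-D3(BJ)/def2-SVP in the gas phase.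

What separates the two sides of the step, the ring on one and the diene with its departed sulfur dioxide on the other? The geometry's own level yields a reaction energy in electronic energy between the separate, relaxed molecules of the two sides at B3LYP-D3(BJ)/def2-SVP in the gas phase that comes to 11.8 kcal/mol. Beside it stands a reaction energy in electronic energy between the separate, relaxed molecules of the two sides at B3LYP/def2-SVP//B3LYP-D3(BJ)/def2-SVP in the gas phase that comes to 5.0 kcal/mol. Next comes a reaction energy in electronic energy between the separate, relaxed molecules of the two sides at B3LYP/6-31G(d)//B3LYP-D3(BJ)/def2-SVP in the gas phase that comes to 8.8 kcal/mol. The calculation then has a reaction energy in electronic energy between the separate, relaxed molecules of the two sides at B3LYP-D3(BJ)/def2-TZVP//B3LYP-D3(BJ)/def2-SVP in the gas phase that comes to 16.9 kcal/mol. The series ends with a reaction energy in electronic energy between the separate, relaxed molecules of the two sides at ωB97X-D/6-311+G(d,p)//B3LYP-D3(BJ)/def2-SVP in the gas phase that comes to 16.8 kcal/mol.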